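Two aryl groups and a carbonyl oxygen sit on the ring atoms that react in `O=[N+]([O-])c1cccc(-[n:3]2[c:8](=O)[o:2][c:7](-c3ccccc3)[n:5]2)c1>>O=[C:8]=[O:2].O=[N+]([O-])c1cccc([N-:3][N+:5]#[C:7]c2ccccc2)c1`. The step drawn here, read from left to right, is a loss of carbon dioxide from a 1,3,4-oxadiazol-2(3H)-one to a nitrile imine. In the reactant `O=[N+]([O-])c1cccc(-[n:3]2[c:8](=O)[o:2][c:7](-c3ccccc3)[n:5]2)c1`, N3 carries a phenyl ring with a nitro group meta to the point of attachment, C7 carries an unsubstituted phenyl ring, and C8 carries the carbonyl oxygen outside the ring. The heterocycle is a five-membered ring that runs N3, C8, O2, C7, N5 and back to N3. As drawn, C8 is bonded to three heteroatoms: N3, O2 and the carbonyl oxygen. C7 is bonded to O2 by a single bond and to N5 by a double bond. In the reactant the only formal charges are those of the nitro group. Two bonds break, C7-O2 and N3-C8, and these two cuts divide the heterocycle into two fragments. One fragment consists of C8, O2 and the carbonyl oxygen and is the product `O=[C:8]=[O:2]`, in which C8-O2 rises to a double bond. The other consists of the chain N3, N5, C7 and is the product `O=[N+]([O-])c1cccc([N-:3][N+:5]#[C:7]c2ccccc2)c1`. There, C7-N5 is drawn as a triple bond, N5 bears a formal positive charge, and N3 bears a formal negative charge. The phenyl ring stands at the C7 end of this chain, and the nitro-substituted ring stands at the N3 end. Every barrier here is an electronic energy at B3LYP-D3(BJ)/def2-SVP; every barrier is taken from the reactant at its lowest located minimum; the structures are the gas-phase ones throughout, and a solvent model is laid on them in single-point calculations. From the gas phase to a conductor-like polarizable continuum model of toluene this step's barrier goes from 52.4 kcal/mol to 51.0 kcal/mol, a shift of -1.4 kcal/mol with the change of medium. With 111 steps of this class counted, a median shift of -2.1 kcal/mol is found, and a span of -2.8 kcal/mol to -1.4 kcal/mol for eight of ten; this step belongs to those counted and lies at the upper edge of that span. As for a further step of this class, to get the barrier in the conductor-like model of toluene, take 2.1 kcal/mol off the one in the gas phase, plus or minus 0.7 kcal/mol, the span's greatest distance from the median; the margin tells how well the one medium's barrier can stand in for the other's, nothing on the continuum model's accuracy. Taking this step as the case, 52.4 kcal/mol less 2.1 kcal/mol is 50.3 kcal/mol; the barrier computed in the conductor-like model of toluene is 51.0 kcal/mol; the gap, 0.7 kcal/mol, lies inside the margin; without the 2.1 kcal/mol of the rule the gap is 1.4 kcal/mol.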